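`c1ccc([C:9]2=[CH:2][C:8](=[O:7])[C:10](=[O:1])[O:4]2)c(C2OCCO2)c1>>c1ccc([C:9]([CH:2]=[C:8]=[O:7])=[O:4])c(C2OCCO2)c1.[C-:10]#[O+:1]`

`CC(C)c1ccccc1[C:9]1=[CH:2][C:8](=[O:7])[C:10](=[O:1])[O:4]1>>CC(C)c1ccccc1[C:9]([CH:2]=[C:8]=[O:7])=[O:4].[C-:10]#[O+:1]`

As drawn, from left to right, either reaction is a loss of carbon monoxide from a furan-2,3-dione to an alpha-oxoketene.

The single change between the two structures stands on the benzene ring: the 1,3-dioxolan-2-yl member carries a 1,3-dioxolan-2-yl group at the position where the isopropyl member carries an isopropyl group. The first group is a saturated five-membered ring of three carbons and two oxygens, joined to the benzene ring through the carbon between its two oxygens. The second is a carbon bearing two methyl groups, joined through that carbon. All else in the two reactants is alike. Each holds a five-membered ring of C9, C2, C8, C10 and O4, with a double bond between C9 and C2 and with carbonyl oxygens O7 on C8 and O1 on C10. C2 bears one hydrogen, and C9 bears the benzene ring. The changed group sits on the benzene carbon next to the one bonded to C9. It is further off from the reacting atoms, on none of them and next to none of them. In both reactions two bonds break, O4-C10 and C10-C8, and no bond forms. O4-C9 rises to a double bond, C2-C9 drops to a single bond, C8-C2 rises to a double bond, and C10-O1 rises to a triple bond. The products are carbon monoxide, made up of C10 and O1, and an open chain in which O4 is the ketone oxygen on C9 and C2, C8 and O7 make up the ketene end.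

The barriers are given in electronic energy, all of them at B3LYP-D3(BJ)/def2-SVP; two barriers that lie 1.0 kcal/mol or less apart count as too close to call; both members' barriers are counted from the reactant at its lowest located minimum; no structure is optimised anew in the solvent model: the geometries are the gas-phase ones.

For the 1,3-dioxolan-2-yl member the barrier in the gas phase is 29.9 kcal/mol, for the isopropyl member it is 28.0 kcal/mol; the gap is 1.9 kcal/mol, and the lower barrier is the isopropyl member's.

The 1,3-dioxolan-2-yl member's barrier stands at 31.4 kcal/mol and the isopropyl member's at 29.9 kcal/mol in a conductor-like polarizable continuum model of toluene, a gap of 1.5 kcal/mol with the isopropyl member as the lower.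

With the change of medium the 1,3-dioxolan-2-yl member's barrier moves by +1.5 kcal/mol and the isopropyl member's by +1.9 kcal/mol: the gap (the isopropyl member's barrier less the 1,3-dioxolan-2-yl member's) goes from -1.9 kcal/mol to -1.5 kcal/mol and so moves by 0.4 kcal/mol.

Taking the counted pairs of the class together, 345 pairs of 238 reactions, the median size of a barrier's move is 1.6 kcal/mol, that of a gap's move 0.2 kcal/mol; 0.5 kcal/mol or less is the move of eight gaps in ten; of the 196 pairs whose gap is called in the gas phase, the order in the conductor-like model of toluene is the same in 185, the reverse in none and too close to call in 11; this pair is one of those counted.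

Should a further pair of this class come up, the gap in the gas phase stands for the gap in the conductor-like model of toluene, give or take 0.5 kcal/mol in eight cases of ten; a barrier by itself moves by 1.6 kcal/mol in the median, at least twice as far as a gap (0.2 kcal/mol); these numbers are on the change of medium alone, not on how true the continuum model is.

With 0.4 kcal/mol, the move of this pair's gap lies within the allowance of 0.5 kcal/mol; and the order stands: the lower barrier is the isopropyl member's in the gas phase and in the conductor-like model of toluene.

How often such an estimate holds was counted on some computed cases of the class; for further cases it may hold less often.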